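Student: What does it take to open this ring, `C[c:8]1[n:2][n:7][n:1](N)[cH:3]1>>C[C:8](=[N+:2]=[N-:7])/[CH:3]=[N:1]/N`, and what does the molecule look like at the top of the climb?

Tutor: Let us start where a forecaster started, with only the structures in view. The forecaster thought of a ring opening, a cleavage of the electrocyclic type that would trade a closed, stabilised ring for an open conjugated chain. Check that reading against the drawing. The reactant is a five-membered ring of C8, N2, N7, N1 and C3, with a methyl group on C8 and an amino group on N1. Three nitrogens sit in a row in that ring, N2, N7 and N1. N1-N7 breaks, and no new bond forms anywhere. On the product side N2 and N7 stand as a terminal diazo unit on C8, and N1, still carrying its amino group, is joined to C3 by a double bond. C8-C3 drops to a single bond in the drawn chain.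

The forecaster reasoned that the ring would have to give up the stabilisation of its closed form. The forecaster argued that N1-N7 would have to stretch well past its normal length before the diazo unit could take over. The forecaster weighed the two substituents next. The amino group on N1 should help a little by lending its lone pair to the forming imine nitrogen. The methyl group on C8 should lend the diazo carbon slight support. The forecaster concluded that neither effect would be large. The forecaster expected the open product to lie above the reactant in energy. The forecaster reasoned that the transition state should therefore resemble the product. The forecaster pictured the ring as largely broken at that point, with C3-N1 already shortened toward a double bond. The forecaster guessed a late transition state, along with a figure for the barrier and a figure for the stretched N1-N7 distance.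

Now take those questions in turn with the calculation in hand, beginning with the bond that breaks. Along the path we meet N1-N7 measuring 1.34 Å at the reactant end of the path and then N1-N7 measuring 2.17 Å at the transition state. The forecast of 2.02 Å for N1-N7 is 0.15 Å shorter than the calculated value and counts as a hit.

Next comes the height of the climb, and one note belongs in front of it: what follows is electronic energy at B3LYP-D3(BJ)/def2-SVP in the gas phase wherever nothing else is named, with each barrier counted from the minimum at the reactant end of the path. One figure for the height is a 39.3 kcal/mol barrier in electronic energy above the minimum at the reactant end of the path at M06-2X/def2-TZVP//B3LYP-D3(BJ)/def2-SVP in the gas phase. A second figure is a 38.9 kcal/mol barrier in electronic energy above the minimum at the reactant end of the path at ωB97M-V/def2-TZVP//B3LYP-D3(BJ)/def2-SVP in the gas phase. The third figure is a 31.5 kcal/mol barrier in electronic energy above the minimum at the reactant end of the path at B3LYP-D3(BJ)/def2-SVP in the gas phase. The blind forecast of 32.0 kcal/mol for the barrier in electronic energy above the minimum at the reactant end of the path at B3LYP-D3(BJ)/def2-SVP in the gas phase lies 0.5 kcal/mol over the calculated value and counts as a hit. Over the whole step the calculation has a reaction energy of 20.5 kcal/mol in electronic energy between the minima at the two ends of the path at B3LYP-D3(BJ)/def2-SVP in the gas phase.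

That leaves the look of the saddle point, which we read from the bonds. By bond order is meant the Wiberg bond order in the IAO basis, by charge the IAO charge. The ring at the saddle point has N1-N7 with a bond order of 0.36 at the transition state, N1-C3 with a bond order of 1.66 and C8-C3 with a bond order of 1.20. The diazo end of the structure has N7-N2 with a bond order of 2.12. N1-N7 has made 75% of its change in bond order. Along the path the bonds change in one stage. On where the saddle point sits along the path, the blind forecast that the transition state would be late holds: the transition state is late.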